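Question: how does the ring of `Cc1c(O)c[nH]c1N` close to the bicycle `CC1=C(O)C2NC12N`, where on the path does the transition state lie, and how high is it?

Start with the groups on the reacting atoms, as labelled in `C[c:2]1[c:5](O)[cH:7][nH][c:1]1N`. C1 carries the amino group and is bonded to the ring nitrogen and to C2. C2 carries the methyl group. C5 carries the hydroxy group and sits between C2 and C7. C7 carries one hydrogen and is bonded to the ring nitrogen on its other side. C1 and C7 are thus the two carbons that flank the nitrogen. The one new bond is C1-C7, which forms across the five-membered ring. With the nitrogen it closes a ring of three atoms, and with C2 and C5 it closes a ring of four atoms. In the drawn product `C[C:2]1=[C:5](O)[CH:7]2N[C:1]12N` a single double bond is left, between C2 and C5.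

What would one expect from these structures alone? The forecaster reasoned that the reactant is a stabilised, delocalised ring, made still more comfortable by its amino and hydroxy groups. It reasoned that the product pays for two small fused rings and that the two groups should help it hardly at all. The forecaster concluded that the reaction should be strongly uphill, so that the transition state should come late, close to the bicyclic geometry. It expected a costly barrier that would exceed the reaction energy only a little. The forecaster thought that bond formation and ring closure are one and the same motion, so that the path should pass over one transition state in one stage.

Now the path itself, with two conventions set down beforehand. For the energies, energies are given in electronic energy at B3LYP-D3(BJ)/def2-SVP in the gas phase, unless something else is named, and a barrier is counted from the minimum at the reactant end of the path. For the bonds, the bond orders are of Wiberg's kind, in the IAO basis.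

The thing to watch is the distance between C1 and C7 and the bond order that goes with it. On the reactant side of the summit, 26% into the stretch of the path in which the bonds change, the electronic energy at B3LYP-D3(BJ)/def2-SVP in the gas phase stands at 86.5 kcal/mol above the minimum at the reactant end of the path; C1-C7 is 1.93 Å long (bond order 0.38). As to the place of the summit, the transition state comes at 34% of the stretch of the path in which the bonds change. On that position, the blind forecast that the transition state would be late does not hold: judged by how far the bond changes have come, the transition state is early.

How high is the summit? The calculation gives a barrier of 86.7 kcal/mol in electronic energy above the minimum at the reactant end of the path at B3LYP-D3(BJ)/def2-SVP in the gas phase. On the same geometries the calculation gives a barrier of 84.2 kcal/mol in electronic energy above the minimum at the reactant end of the path at ωB97M-V/def2-TZVP//B3LYP-D3(BJ)/def2-SVP in the gas phase. Regarding the height, the blind forecast of 63.0 kcal/mol for the barrier in electronic energy above the minimum at the reactant end of the path at B3LYP-D3(BJ)/def2-SVP in the gas phase came out 23.7 kcal/mol too low.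

What remains to look at is the product end, where the new bond of the three-membered ring takes its final length. There, 99% into the stretch of the path in which the bonds change, the electronic energy at B3LYP-D3(BJ)/def2-SVP in the gas phase stands at 75.9 kcal/mol above the minimum at the reactant end of the path; C1-C7 is 1.51 Å long (bond order 0.87). On the shape of the path between the two ends, the blind forecast that the path would run in one stage holds: the path runs in one stage.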